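The bonds to be made and broken can be read off the reaction as drawn, `O=[C:7]=[CH:6]C(F)(F)F.FC(F)(F)C=[C:1]=[O:5]>>O=[C:7]1[C@@H:6](C(F)(F)F)/[C:1](=C\C(F)(F)F)[O:5]1`. C6-C1 forms, and C7-O5 forms. No bond is lost altogether: C6-C7 drops to a single bond, and C1-O5 drops to a single bond. The two reactants are one and the same ketene, which carries a trifluoromethyl group on its terminal carbon beside a hydrogen, yet the labels give them different parts. In `O=[C:7]=[CH:6]C(F)(F)F` C7 is the central carbon of the cumulated chain, and C6 is the terminal carbon with the trifluoromethyl group. In `FC(F)(F)C=[C:1]=[O:5]` C1 is the central carbon, and O5 is the oxygen double-bonded to it. One molecule brings its carbon-carbon double bond into the new ring, and the other brings its carbon-oxygen double bond. The remaining double bond of each molecule stays outside the ring. The product is `O=[C:7]1[O:5]/[C:1](=C/C(F)(F)F)[C@@H:6]1C(F)(F)F`, a lactone with a four-membered ring that runs C7, C6, C1, O5 and back to C7. C7 carries the carbonyl oxygen of the lactone and is joined to the ring oxygen O5. C1 stands in the ring between C6 and O5 and holds an exocyclic double bond to the carbon bearing the other trifluoromethyl group and a hydrogen. C6 bears a hydrogen and a trifluoromethyl group and is a stereocentre as drawn. Both trifluoromethyl groups stay as they are, with every bond to fluorine unchanged. How high is the saddle point between the pair of ketenes and this ring?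

Energies are electronic, at B3LYP-D3(BJ)/def2-SVP; the barrier is counted from the complex of the two partners; each number in a solvent rests on single points at the gas-phase geometries and is set against the gas phase; 0.5 kcal/mol or less counts as about the same. The calculation finds a barrier of 26.0 kcal/mol in the gas phase. The conductor-like model lowers the barrier by 5.3 kcal/mol in acetonitrile and lowers it by 2.8 kcal/mol in toluene. SMD lowers the barrier by 5.1 kcal/mol in acetonitrile and lowers it by 1.8 kcal/mol in toluene. Between the conductor-like model and SMD the barrier differs most for toluene: by 1.0 kcal/mol, SMD's being the higher. By charge is meant the IAO charge. The labelled atoms are, as drawn, the carbons C6 and C7 of one ketene and the carbon C1 and the oxygen O5 of the other; the new bonds at them are C6-C1 and C7-O5, and C6-C7 and C1-O5 drop to single bonds. Signs aside, the labelled atoms bear about as much charge at the transition state as at the reactant end of the path. Of every 100 steps computed alike whose labelled atoms bear about as much charge, signs aside, at the transition state, acetonitrile in the conductor-like model lowers the barrier in 51, leaves it about the same in 33 and raises it in 16: this step is one of the 51 with the lower barrier; in SMD acetonitrile lowers this step's barrier.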